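Reading the groups off `C/[CH:3]=[N:9]\C(N)=O>>C/[C-:3]=[NH+:9]\C(N)=O`: a methyl group sits on C3 and a carbamoyl group on N9. This step is classed by the bonds that change in it: a hydrogen-nitrogen bond forms and a carbon-hydrogen bond breaks; the other members are steps that start from one molecule, taken from two public data sets and computed anew, that share this pattern. The sorting looks at the changing bonds and at which of them share an atom, at nothing beyond in the molecule; the members hold up to 9 non-hydrogen atoms. The reactant is a neutral imine with a double bond between C3 and N9. C3 is the imine carbon: besides N9 it holds the methyl group and one hydrogen, H3, the only hydrogen on either reacting heavy atom. N9 has two neighbours, C3 and the carbonyl carbon of the carbamoyl group, and that carbonyl carbon carries a double-bonded oxygen and an amino group. The hydrogen that changes partner is H3, and its new partner is the atom right next door: C3-H3 breaks and N9-H3 forms, with no other molecule taking part. At the saddle point the reacting atoms C3, N9 and H3 form a ring of three atoms. The product is new in two ways: N9 now bears the former H3 and a formal positive charge, and C3, left with the methyl group and N9 as its neighbours, bears a formal negative charge. The geometries come from B3LYP-D3(BJ)/def2-SVP; the barriers, electronic energies in the gas phase, count from the minimum at the reactant end of the path. Between B3LYP-D3(BJ)/def2-SVP and ωB97M-V/def2-TZVP this step's barrier moves by +0.6 kcal/mol: from 82.2 kcal/mol to 82.8 kcal/mol. Its class, 223 steps computed alike, has a median of -0.8 kcal/mol for that change, with eight of ten from -2.2 kcal/mol to +1.9 kcal/mol: this step lies inside that span. A median move of -0.8 kcal/mol against an allowance of 2.7 kcal/mol: on a next step of this class computed alike the median settles little; the barrier at B3LYP-D3(BJ)/def2-SVP with the median added came within that allowance of the barrier at ωB97M-V/def2-TZVP in eight of ten or more of these steps. If nothing is added, this step's barrier at B3LYP-D3(BJ)/def2-SVP is 0.6 kcal/mol off the one at ωB97M-V/def2-TZVP; once the median is added the distance is 1.4 kcal/mol (the sum: 81.4 kcal/mol): within the allowance; for this one step adding the median widens the miss. The 223 steps counted include this step.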